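On seeing the structures, the forecaster thought of an intramolecular group transfer through a cyclic transition state, with a vinyl carbon as the migrating group where a hydrogen would be the familiar case. The reactant is `C=[CH:3][C:9](C)(OC[CH:6]=[O:1])[OH:8]` and the product is `C=[CH:3][CH:6](CO[C:9](C)=[O:8])[OH:1]`. Read off the drawings, C9 of the reactant bears a methyl group, the hydroxyl group made of O8 and H8, an ether oxygen and the vinyl carbon C3; the ether oxygen is joined through a methylene group to the aldehyde carbon C6, which is doubly bonded to O1. Between reactant and product, C6-C3 forms and O1-H8 forms. C9-C3 breaks and O8-H8 breaks. C9-O8 rises to a double bond, and C6-O1 drops to a single bond. The six atoms H8, O8, C9, C3, C6 and O1 make up the ring of reacting atoms.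

The forecaster reasoned that moving a carbon should cost more than moving a hydrogen, since the carbon-carbon bond to be given up was thought to be strong and directional. It reasoned that C3 would have to be partly bonded to two carbons at once. Against this, the forecaster argued, mistakenly, that the vinyl pi system could spread the negative charge expected to build on C3 (a vinyl anion's lone pair lies at right angles to the pi system); it also argued that the aldehyde should take up the incoming carbon readily. The forecaster held that the proton handed over by the hydroxyl group, the gain of an ester carbonyl and the tether between the reacting ends would each reduce the cost. From this balance came its guess for the barrier. For the geometry, the forecaster expected the new carbon-carbon bond to be still long at the saddle point, and it expected the proton to sit roughly between its two oxygens. The forecaster judged that the release of energy would pull the structure toward the reactant side, while carbon transfer should demand considerable progress, and it guessed a central transition state.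

Now the calculation. For the four forming and breaking bonds it gives 1.80 Å for C6-C3 and 1.26 Å for O1-H8 and 1.83 Å for C9-C3 and 1.16 Å for O8-H8 at the transition state. A word on definitions comes next: charges are IAO charges and bond orders are Wiberg bond orders in the IAO basis, at B3LYP-D3(BJ)/def2-SVP on the data set's geometries. On the carbon transfer, the calculation gives a bond order of 0.62 for C6-C3 at the transition state and a bond order of 0.57 for C9-C3. On the proton transfer, it gives a bond order of 0.38 for O1-H8 and a bond order of 0.49 for O8-H8. On how far the two carbon-carbon bonds have come: C6-C3 stands at 61% of its change in bond order, and C9-C3 stands at 41% of its change in bond order. For the two bonds to H8: O1-H8 and O8-H8 are about equally far along at the transition state. Over the whole set, the four forming and breaking bonds have made 48% of their change in bond order on average at the transition state. For the charges on the two carbons of the breaking bond, the calculation gives C3 with a charge of -0.19 e and C9 with a charge of 0.47 e.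

The energies need a convention: the level is B3LYP-D3/TZVP in the gas phase and the energies are given in electronic energy, unless something else is named; a barrier is counted from the reactant as the data set optimised it on its own. The energies are the RGD1 data set's own, at B3LYP-D3/TZVP; the set assigned the saddle point to this reaction with a trained classifier and reports no path followed from it at a DFT level; bond orders and charges are ours, at B3LYP-D3(BJ)/def2-SVP on the data set's geometries. For the forward step the calculation gives a barrier of 48.0 kcal/mol in electronic energy at B3LYP-D3/TZVP in the gas phase (above the reactant as the data set optimised it on its own). For the balance between the two sides it gives a reaction energy of -18.8 kcal/mol in electronic energy at B3LYP-D3/TZVP in the gas phase (between the molecules of the two sides, each as the data set optimised it on its own). The back reaction has a reverse barrier of 66.8 kcal/mol in electronic energy at B3LYP-D3/TZVP in the gas phase (above the product as the data set optimised it on its own).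

The verdicts come item by item. On the height of the barrier: the blind forecast of 35.0 kcal/mol for the barrier in electronic energy at B3LYP-D3/TZVP in the gas phase (above the reactant as the data set optimised it on its own) came out 13.0 kcal/mol too low. On the new carbon-carbon bond: the blind forecast of 2.15 Å for C6-C3 at the transition state came out 0.35 Å too long. On the proton: the forecast of 1.25 Å for O1-H8 came out 0.01 Å too short, which counts as a hit. On the position of the saddle point: the blind forecast that the transition state would be central holds: this is a central transition state.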